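`C/[N+:9]([CH2-:1])=[CH:5]\[C:7](C)=O.FC[C:2]#[CH:3]`

Which end of the triple bond in `FC[C:2]#[CH:3]` ends up on C5 of `C/[N+:9]([CH2-:1])=[CH:5]\[C:7](C)=O`? Let us put both molecules on the board and take this slowly. In the molecule with the nitrogen, the three-atom unit runs from C1, a bare methylene end, through N9 to C5, which bears the acetyl group. The other molecule offers C3, which holds a hydrogen, and C2, which holds the fluoromethyl group. Each end of the triple bond must take one end of the three-atom unit, and that leaves us two pairings.

We write out one of them in full: `C/[N+:9]([CH2-:1])=[CH:5]\[C:7](C)=O.FC[C:2]#[CH:3]>>C[N:9]1[CH2:1][C:2](CF)=[CH:3][C@H:5]1[C:7](C)=O`. In it, C5-C3 forms and C1-C2 forms, and the product is `CC(=O)[C@@H]1C=C(CF)CN1C`. The substituted carbon of the three-atom unit meets the unsubstituted carbon of the triple bond, which gives this route its name: the substituted carbon at unsubstituted carbon path. Now we swap the ends: `C/[N+:9]([CH2-:1])=[CH:5]\[C:7](C)=O.FC[C:2]#[CH:3]>>C[N:9]1[CH2:1][CH:3]=[C:2](CF)[C@@H:5]1[C:7](C)=O`. Here C5-C2 forms and C1-C3 forms, and we arrive at `CC(=O)[C@H]1C(CF)=CCN1C`, on the substituted carbon at substituted carbon path. Either way the product is a five-membered ring with one nitrogen and one double bond.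

So we have three questions on the board. How far have the new bonds come at each transition state? How high is each barrier? And do the two barriers stand apart enough to name one path?

Before we read any distances, the charges are IAO charges and the bond orders are of Wiberg's kind, in the IAO basis, at B3LYP-D3(BJ)/def2-SVP. We begin with the pairing of C5 with C3 and C1 with C2. The optimised structure has lengths of 2.42 Å for C5-C3 and 2.38 Å for C1-C2 at the transition state of the substituted carbon at unsubstituted carbon path. How do those two bonds compare in progress? At the transition state of the substituted carbon at unsubstituted carbon path, C1-C2 and C5-C3 are about equally far along. Now we turn to the other pairing, C5 with C2 and C1 with C3. Here C5-C2 at the transition state of the substituted carbon at substituted carbon path, 2.58 Å, is longer than C1-C3, 2.27 Å. And where do the two saddle points stand along their paths? The transition state is early in both paths.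

Both paths start from the same pair of molecules, which gives us one common zero. The setting, unless another is named: electronic energy, ωB97M-V/def2-TZVP//B3LYP-D3(BJ)/def2-SVP, the gas phase, with a barrier measured from the separated molecules. Counted that way, the barrier in electronic energy above the separated molecules at ωB97M-V/def2-TZVP//B3LYP-D3(BJ)/def2-SVP in the gas phase on the substituted carbon at unsubstituted carbon path, 2.6 kcal/mol, and that on the substituted carbon at substituted carbon path, 1.8 kcal/mol, are about the same. How wide is the gap? The barrier in electronic energy above the separated molecules at ωB97M-V/def2-TZVP//B3LYP-D3(BJ)/def2-SVP in the gas phase of the substituted carbon at substituted carbon path and that of the substituted carbon at unsubstituted carbon path lie 0.8 kcal/mol apart, which counts as about the same. Can we name one path? The substituted carbon at substituted carbon path and the substituted carbon at unsubstituted carbon path lie too close to name a winner.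

What about the two rings at the far end? The reaction energy in electronic energy between the separate, relaxed molecules of the two sides at ωB97M-V/def2-TZVP//B3LYP-D3(BJ)/def2-SVP in the gas phase on the substituted carbon at unsubstituted carbon path, -77.4 kcal/mol, and that on the substituted carbon at substituted carbon path, -77.5 kcal/mol, are about the same.

Next we look at the atoms that both paths share. Take C5, the carbon bearing the acetyl group: the charge on C5 at the transition state of the substituted carbon at unsubstituted carbon path, -0.17 e, and that at the transition state of the substituted carbon at substituted carbon path, -0.19 e, are about the same. Then we come to C1, the methylene end: the charge on C1 at the transition state of the substituted carbon at substituted carbon path, -0.20 e, is more positive than that at the transition state of the substituted carbon at unsubstituted carbon path, -0.23 e.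

We close on the barriers again: the barrier in electronic energy above the separated molecules at B3LYP-D3(BJ)/def2-SVP in the gas phase on the substituted carbon at substituted carbon path, -1.3 kcal/mol, is lower than that on the substituted carbon at unsubstituted carbon path, 0.0 kcal/mol.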